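The one substituent on the reacting atoms of `[CH2:4]=[CH:2][O:6][CH2:7][C:8](=[CH2:3])CCC` is a propyl chain, and it stands on C8. Every other carbon among these atoms carries hydrogen alone, besides its bonds within the reacting chain. With labels, the molecule is `CCC[C:8]([CH2:7][O:6][CH:2]=[CH2:4])=[CH2:3]`. It is an open-chain ether with oxygen O6 as its link. On one side of O6 lies a vinyl group: C2 is bound to the oxygen and bears one hydrogen, and C4 is its terminal methylene carbon, joined to C2 by a double bond. On the other side lies the methylene carbon C7, which is bound to C8. A double bond joins C8 to C3, a second terminal methylene carbon. The reacting chain therefore runs C4, C2, O6, C7, C8, C3, with an unsubstituted methylene carbon at each end.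

The whole change is `CCC[C:8]([CH2:7][O:6][CH:2]=[CH2:4])=[CH2:3]>>CCC[C:8](=[CH2:7])[CH2:3][CH2:4][CH:2]=[O:6]`. The two chain ends meet: C4-C3 forms, and O6-C7 breaks. In the same step, C2-O6 rises to a double bond and C7-C8 rises to a double bond, while C4-C2 drops to a single bond and C8-C3 drops to a single bond. At the transition state the reacting atoms form a ring of six atoms with a boat shape.

The product, `C=C(CCC)CCC=O`, is an open-chain aldehyde, with labels `CCC[C:8](=[CH2:7])[CH2:3][CH2:4][CH:2]=[O:6]`. C2 is now the aldehyde carbon, still bearing its hydrogen, and O6 is the carbonyl oxygen. The methylene carbons C4 and C3 link C2 to C8. The propyl chain stays on C8, which now carries C7 as its terminal methylene group. Product and reactant are isomers.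

As drawn, this reaction is a Claisen-type [3,3]-sigmatropic rearrangement of an allyl vinyl or allyl aryl ether, sulfide or amine; a card of that class is counted over 54 such reactions that we have computed ourselves, each with a path that joins its two ends; all of them are computed here along the path that passes through a boat-shaped saddle point, and start from a 5-substituted allyl vinyl ether. A barrier counts from the minimum at the reactant end of the path; all energies are electronic, at ωB97M-V/def2-TZVP//B3LYP-D3(BJ)/def2-SVP in the gas phase. The card's median barrier is 35.9 kcal/mol, and eight of ten of its barriers lie between 33.5 kcal/mol and 37.6 kcal/mol. As an estimate for a member left out, the median of the others has a mean absolute error of 1.3 kcal/mol; for 83% of the members it lies within two kcal/mol. The card's estimate for this reaction, made without it, comes to 35.8 kcal/mol. The calculation gives a barrier of 37.8 kcal/mol. Among the card's barriers this one lies over the upper end of the span that holds eight of ten. The estimate missed by 2.0 kcal/mol, too low; that is larger than the card's mean error of 1.3 kcal/mol. At the saddle point, C4-C3: between 2.31 Å and 2.43 Å in eight of ten of the card's reactions, 2.38 Å by the card's estimate, 2.39 Å in the calculation; O6-C7: between 1.87 Å and 1.97 Å in eight of ten of the card's reactions, 1.94 Å by the card's estimate, 1.95 Å in the calculation. By how far its bonds have changed, this is a central transition state.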